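In `Br[C:3]([CH:9]=[CH2:8])=[CH2:4]` a bromine atom stands on C3, a carbon joined to the methylene end C4 by a double bond and to C9 by a single bond; C9 is in turn doubly bonded to the second methylene end, C8. In `C/[N:1]=[CH:5]/C1OCCO1` the double bond joins C5 to N1, N1 carries a methyl group, and C5 carries a hydrogen and a dioxolane ring, attached through the carbon between its two oxygens. The diene ends C4 and C8 must each bond to one end of the imine, and there are two ways to pair them. The meta paths form C4-C5 and C8-N1 and lead to `C[N:1]1[CH2:8][CH:9]=[C:3](Br)[CH2:4][C@H:5]1C1OCCO1`. There C4 separates the bromine-bearing C3 from C5. The para paths form C8-C5 and C4-N1 and lead to `C[N:1]1[CH2:4][C:3](Br)=[CH:9][CH2:8][C@H:5]1C1OCCO1`. There C4 separates C3 from N1. Either product has a ring of six atoms that holds N1 next to C5, and C3 and C9 share the one double bond of that ring. On all four paths C5-N1, C3-C4 and C8-C9 drop to single bonds, and the bond between C3 and C9 rises to a double bond. Each regiochemical pair has an endo and an exo member with the same drawn product, and at the transition state the reacting atoms form a ring of six atoms.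

From these structures the forecaster reasoned that C5 would be the electrophilic end of the imine. It reasoned that the better path would bring the more nucleophilic diene terminus to C5. The forecaster thought that bromine on C3 would raise the coefficient on the adjacent terminus C4. Bromine was expected to stabilize the positive character left across C3 and C8 once C4 bonded to C5. Bonding of C8 to C5 would leave bromine on the central carbon of the residual allyl unit, where it should do little. Nitrogen would then have to bond to the carbon next to bromine. The forecaster argued that both meta paths would lie below both para paths. The dioxolane ring should bring only repulsion in the endo arrangement. The forecaster judged that exo should lie below endo within each regiochemical pair, by a gap smaller than that between the pairs.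

The setting, unless another is named: electronic energy, ωB97M-V/def2-TZVP//B3LYP-D3(BJ)/def2-SVP, the gas phase, with a barrier measured from the separated molecules. The blind forecast that the barriers would rise in the order the exo meta path, the endo meta path, the exo para path and the endo para path does not hold: in rising order of the barrier in electronic energy above the separated molecules at ωB97M-V/def2-TZVP//B3LYP-D3(BJ)/def2-SVP in the gas phase: the exo meta path, 20.0 kcal/mol, and the exo para path, 20.4 kcal/mol, about the same; the endo meta path, 24.6 kcal/mol, and the endo para path, 25.0 kcal/mol, about the same.

The barrier in electronic energy above the separated molecules at ωB97M-V/def2-TZVP//B3LYP-D3(BJ)/def2-SVP in the gas phase of the exo para path and that of the exo meta path lie 0.4 kcal/mol apart, which counts as about the same. The exo meta path and the exo para path lie too close to name a winner. The barrier in electronic energy above the separated molecules at ωB97M-V/def2-TZVP//B3LYP-D3(BJ)/def2-SVP in the gas phase of the exo meta path lies 4.6 kcal/mol below that of the endo meta path. The series as a whole has a range of 5.0 kcal/mol between the lowest and the highest value of the barrier in electronic energy above the separated molecules at ωB97M-V/def2-TZVP//B3LYP-D3(BJ)/def2-SVP in the gas phase in the series. Passing to the products, in rising order of the reaction energy in electronic energy between the separate, relaxed molecules of the two sides at ωB97M-V/def2-TZVP//B3LYP-D3(BJ)/def2-SVP in the gas phase: the endo meta path, -37.3 kcal/mol, and the exo meta path, -37.3 kcal/mol, and the endo para path, -37.2 kcal/mol, and the exo para path, -37.2 kcal/mol, about the same.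

The transition states come next, beginning with the progress of the new bonds. By bond order is meant the Wiberg bond order in the IAO basis, by charge the IAO charge, at B3LYP-D3(BJ)/def2-SVP. The transition state is early in all four paths. C4-C5 has made 40% of its change in bond order at the transition state of the endo meta path, and C8-N1 has made 38% of its change in bond order. C4-C5 and C8-N1 are about equally far along at the transition state of the endo meta path. C8-C5 has made 39% of its change in bond order at the transition state of the endo para path, and C4-N1 has made 38% of its change in bond order. At the transition state of the endo para path, C8-C5 and C4-N1 are about equally far along. Turning to the exo paths, C4-C5 has made 32% of its change in bond order at the transition state of the exo meta path, while C8-N1 has made 43% of its change in bond order. C8-C5 has made 32% of its change in bond order at the transition state of the exo para path, while C4-N1 has made 43% of its change in bond order.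

Charges come next, at the two diene ends and then at N1. The endo meta structure has C4 with a charge of -0.31 e at the transition state of the endo meta path and C8 with a charge of -0.19 e. The exo meta structure has C4 with a charge of -0.33 e at the transition state of the exo meta path and C8 with a charge of -0.17 e. The endo para structure has C8 with a charge of -0.29 e at the transition state of the endo para path and C4 with a charge of -0.20 e. The exo para structure has C8 with a charge of -0.31 e at the transition state of the exo para path and C4 with a charge of -0.19 e. At the nitrogen, in rising order of the charge on N1 at the transition state: the endo meta path, -0.29 e, and the endo para path, -0.28 e, about the same; the exo meta path, -0.24 e, and the exo para path, -0.24 e, about the same. Does the charge on N1 at the transition state go along with the barrier here?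

Among the four paths, in every pair that differs in both, the lower barrier in electronic energy above the separated molecules at ωB97M-V/def2-TZVP//B3LYP-D3(BJ)/def2-SVP in the gas phase goes with the less negative charge on N1 at the transition state.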